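`[CH2:8]=[CH2:7].CN[CH:9]=O`

Which groups sit at the reacting atoms? C9 is the carbonyl carbon of a formamide: it bears a doubly bonded oxygen, a nitrogen carrying a methyl group and one hydrogen, and the hydrogen H9. C7 and C8 are the two carbons of ethene, each a methylene end with two hydrogens, joined to each other by the double bond. The two ends are alike as drawn, and the labels tell them apart. The reaction as drawn is `[CH2:8]=[CH2:7].CN[CH:9]=O>>CN[C:9](=O)[CH2:7][CH3:8]`. The class of this step gathers steps that start from two molecules, drawn from a public data set and recomputed at one level, in each of which, as here, a carbon-carbon bond forms, a carbon-hydrogen bond forms, a carbon-hydrogen bond breaks and a carbon-carbon double bond becomes a single bond. The class takes in which changing bonds share an atom and leaves out all else in a structure; in size the members go up to 10 non-hydrogen atoms.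

Which bonds change between the named atoms? On the formamide, C9-H9 breaks. The new bond C8-H9 forms at one end of ethene. C7-C9 forms at the other end, a new carbon-carbon bond to the carbonyl carbon. C7-C8, the double bond of ethene, drops to a single bond.

Which atoms make up the saddle point's ring? In the calculation the reacting atoms C7, C8, C9 and H9 form a ring of four atoms, in which H9 stands between C8 and C9, and C7 stands between C8 and C9 on the opposite side.

What is new in the product? The product `[CH3:8][CH2:7][C:9](=O)NC` has an ethyl group on the carbonyl carbon C9, in the place of H9. C7 is the methylene of that ethyl group, bound to C9, and C8 is its methyl, which now bears the former H9.

The two barriers are taken from the separated molecules; one level serves throughout, B3LYP-D3(BJ)/def2-SVP, for geometries and harmonic frequencies too; free energies are for ideal gases at 1 atm each, 298.15 K; in this class two molecules meet at the saddle point. A Gibbs free energy of activation adds to the electronic barrier the changes in zero-point energy, thermal enthalpy and, times minus the temperature, entropy. A correction of +11.3 kcal/mol leads from this step's barrier of 73.0 kcal/mol in electronic energy to 84.3 kcal/mol in free energy. At the saddle point the two partners travel and tumble as one body; the free motion that is lost shows in the entropy term, +12.4 kcal/mol by itself. Among 72 steps of this class the correction runs from +10.0 kcal/mol to +14.5 kcal/mol in four cases of five, with +12.5 kcal/mol as its median; the step told here lies inside that range. On a further step of the class add 12.5 kcal/mol to the electronic barrier and keep a margin of 2.5 kcal/mol: that held in at least four of five counted steps. For this step the sum is 85.5 kcal/mol, the computed barrier 84.3 kcal/mol: a gap of 1.2 kcal/mol, inside the margin.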